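Start with what sits on the reacting atoms in the two molecules as drawn: `[CH3:7][OH:8].CC(C)C[N:6]=[C:3](C)C>>[CH2:7]=[O:8].CC(C)C[NH:6][CH:3](C)C`. The step drawn here, read from left to right, is an uncatalysed transfer of two hydrogens from an alcohol to an imine.

The alcohol `[CH3:7][OH:8]` is methanol. Its one carbon, C7, carries O8 and three hydrogens, and H7 is the one of those three that leaves. The other two stay on C7. O8 carries H8 and is bonded to nothing else but C7.

The imine `C[C:3](C)=[N:6]CC(C)C` has its double bond between C3 and N6. C3 carries two methyl groups and has no hydrogen as drawn. N6 carries an isobutyl group, attached through its methylene carbon, and has no hydrogen either. Neither the two methyl groups nor the isobutyl group holds a labelled atom, and all three come through the step as drawn on the left.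

Neither side has a formal charge, and no third molecule is drawn.

Two bonds to hydrogen break, H7-C7 and O8-H8, and both sit on the neighbouring pair C7 and O8 of the alcohol. Two bonds to hydrogen form, H7-C3 and H8-N6, on the neighbouring pair C3 and N6 of the imine. H7 passes from carbon to carbon, and H8 passes from oxygen to nitrogen. In the same step, C7-O8 rises to a double bond and C3-N6 drops to a single bond.

On the right stand formaldehyde `C=O`, with its new carbon-oxygen double bond, and the secondary amine `CC(C)C[NH:6][CH:3](C)C`, with a new N-H bond and a new C-H bond at C3.

Counted from the separated molecules; in this class two molecules meet at the saddle point; all at B3LYP-D3(BJ)/def2-SVP in the gas phase, the geometries and harmonic frequencies too. Added here is the change in zero-point energy, the energy that a molecule's vibrations keep even at absolute zero. 17.9 kcal/mol in electronic energy, 17.3 kcal/mol with zero-point energy: a correction of -0.6 kcal/mol. 76 reactions counted for the class: a median correction of -1.3 kcal/mol, four in five between -2.0 kcal/mol and -0.7 kcal/mol. What to try on a further reaction of the class: take off 1.3 kcal/mol, allow a margin of 0.7 kcal/mol; at least four cases in five stayed inside that. For this reaction the median correction gives 16.6 kcal/mol, the computed barrier 17.3 kcal/mol: a gap of 0.7 kcal/mol, inside the margin.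

How often such an estimate holds was counted on some computed cases of the class; for further cases it may hold less often.

B3LYP-D3(BJ)/def2-SVP puts this step's electronic barrier too low: on the same geometries ωB97M-V/def2-TZVP gives 28.6 kcal/mol.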